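What does it take to run `CC(=O)[C@H:2]1[C:8](=O)[O:6][C:7]1=C(C)C>>CC(=O)[CH:2]=[C:8]=O.CC(C)=[C:7]=[O:6]`, and what does its transition state look like?

The forecaster thought of a four-membered ring that should fall into two two-atom pieces in one movement. Before we follow that thought, read the drawing with me, atom by atom. C2 bears a hydrogen and the acetyl group. C8 is the carbonyl carbon of the lactone, and O6 is the ring oxygen. C7 carries a double bond out of the ring to a carbon with two methyl groups, and C7 is joined back to C2. On the way to the products, C2-C7 and C8-O6 break, while C2-C8 and O6-C7 each rise to a double bond. The step drawn here, read from left to right, is a [2+2] cycloreversion of a 4-alkylidene beta-lactone to two ketenes.

Now let us walk through the forecaster's reasoning, one question at a time. The forecaster reasoned that two strong ring bonds would be lost and that two high-energy cumulenes would be the products. The step should therefore be endothermic, with a barrier to match. The substituents were expected to help. The acetyl group on C2 should conjugate with the forming double bond C2-C8. The two methyl groups should support the growing electron deficiency at C7. The forecaster judged the barrier from those losses and that help.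

The next question was the geometry of the transition state. Both ring bonds should be stretched there and still present. The forecaster reasoned that C8-O6 would be the weaker and more polar bond and would lead slightly, but that C2-C7 would start out longer. It concluded that C2-C7 would remain the longer of the two at the transition state. The forecaster judged that the transition state would sit centrally, with a matching share of the energy cost already paid.

With that reasoning laid out, we can turn to the calculation, taking the same questions in the same order. The level is ωB97M-V/def2-TZVP//B3LYP-D3(BJ)/def2-SVP in the gas phase and the energies are given in electronic energy, unless something else is named; a barrier is counted from the minimum at the reactant end of the path. Begin with the energy of the whole step, which comes with a reaction energy of 22.1 kcal/mol in electronic energy between the minima at the two ends of the path at ωB97M-V/def2-TZVP//B3LYP-D3(BJ)/def2-SVP in the gas phase. For the climb itself, the calculation gives a 53.1 kcal/mol barrier in electronic energy above the minimum at the reactant end of the path at ωB97M-V/def2-TZVP//B3LYP-D3(BJ)/def2-SVP in the gas phase. The blind forecast of 40.0 kcal/mol for the barrier in electronic energy above the minimum at the reactant end of the path at ωB97M-V/def2-TZVP//B3LYP-D3(BJ)/def2-SVP in the gas phase came out 13.1 kcal/mol too low.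

Take the carbon-carbon bond of the ring next. The optimised structures have a C2-C7 distance of 1.52 Å at the reactant end of the path and then a C2-C7 distance of 1.69 Å at the transition state. The forecast of 2.10 Å for C2-C7 came out 0.41 Å too long.

The carbon-oxygen bond of the ring is our other distance. Here the path offers a C8-O6 distance of 1.38 Å at the reactant end of the path and then a C8-O6 distance of 2.44 Å at the transition state. The forecast of 2.00 Å for C8-O6 came out 0.44 Å too short.

Distances are one measure, and electrons give us another. For what comes now, by bond order is meant the Wiberg bond order in the IAO basis, by charge the IAO charge, at B3LYP-D3(BJ)/def2-SVP. How far has each bond come? The calculation has C2-C7 with a bond order of 0.66 at the transition state and C8-O6 with a bond order of 0.08. The two bonds on their way to double bonds appear as C2-C8 with a bond order of 1.25 and O6-C7 with a bond order of 1.46. On the ring oxygen, the computed values are a charge of -0.33 e on O6 at the reactant end of the path and then a charge of -0.57 e on O6 at the transition state. In terms of progress, C2-C7 has covered 33% of the way to its product bond order. Likewise, C8-O6 has covered 92% of the way to its product bond order. On average the two breaking bonds stand at 62% of their change in bond order. The same structure comes with a synchronicity of 0.52 at the transition state. The path has a single stage. The blind forecast that the transition state would be central does not hold: the transition state is late.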